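In `C[C:7](C)=[N:1][C:3](=O)[O:8]N>>C[C:7](C)([N:1]=[C:3]=O)[O:8]N`, C7-O8 forms. C3-O8 breaks in the same step. The steps of its class are taken from two public data sets and computed anew: those in which the same pattern of bonds between the same elements forms, breaks and changes in order.

The reactant is a single neutral molecule, and the step is a rearrangement within it: nothing enters and nothing leaves. C7 is the imine carbon, which carries two methyl groups and a double bond to N1. N1 bears no hydrogen, and its other bond runs to C3, the carbonyl carbon. C3 has three neighbours as drawn: N1, the carbonyl oxygen and O8. O8 is bonded to C3 and to a terminal amino nitrogen, so the group on C3 is an aminooxy group, joined through its oxygen. The oxygen-nitrogen bond of that group is drawn alike on both sides and stands outside the bonds that change. The carbonyl oxygen stays on C3, and the two methyl groups stay on C7. No hydrogen changes its partner, and neither structure as drawn carries a formal charge or contains a ring.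

O8 leaves C3 and becomes attached to C7, which carries the aminooxy group from the carbonyl carbon to the imine carbon, across N1. C7-N1 drops to a single bond, and C3-N1 rises to a double bond. At the saddle point the reacting atoms C7, N1, C3 and O8 form a ring of four atoms. New in the product is an isocyanate group, made up of N1, C3 and the carbonyl oxygen, and C7 now bears four single bonds: to the two methyl groups, to N1 and to O8.

Electronic energies in the gas phase, barriers from the minimum at the reactant end of the path; both levels on geometries from B3LYP-D3(BJ)/def2-SVP. This step's barrier reads 41.9 kcal/mol at M06-2X/def2-TZVP and 39.8 kcal/mol at ωB97M-V/def2-TZVP, a move by -2.1 kcal/mol. Of its class 72 steps are computed alike: for them that move has a median of -3.7 kcal/mol, and eight of ten lie between -4.5 kcal/mol and -2.5 kcal/mol: this step lies over the upper end of that span. The barrier at M06-2X/def2-TZVP with the class's median added came within 1.2 kcal/mol of the barrier at ωB97M-V/def2-TZVP in eight of ten or more of these steps: allow for as much on a next step of the class. For this step the sum is 38.2 kcal/mol and the barrier at ωB97M-V/def2-TZVP 39.8 kcal/mol: 1.6 kcal/mol apart, outside the allowance; with nothing added the two barriers lie 2.1 kcal/mol apart; this step is itself among the 72 steps counted.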